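Which groups sit on and next to the reacting atoms? They can be read off the reaction as drawn: `C/[N:7]=[C:4](\C(F)(F)F)[O:1][c:9]1ccc(C2CC2)cc1>>C[N:7]([C:4](C(F)(F)F)=[O:1])[c:9]1ccc(C2CC2)cc1`.

The step drawn here, read from left to right, is a Chapman rearrangement.

What is the reactant? It is an aryl imidate, and the four reacting atoms stand in a row: N7, C4, O1 and C9. N7 bears a methyl group and is joined by a double bond to C4. C4 bears a trifluoromethyl group and is joined by a single bond to O1. O1 links C4 to C9, and C9 is a carbon of a benzene ring.

What does that ring carry? The six-membered ring has one further substituent, a cyclopropyl group, on the ring carbon opposite C9. The two ring carbons next to C9 each bear a hydrogen atom. The three-membered ring of the cyclopropyl group is drawn intact on both sides of the arrow.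

Which bonds change? One bond to the benzene ring breaks and another forms: C9-O1 breaks, and C9-N7 is the new bond. Two bonds of the chain change their order as drawn: O1-C4 rises to a double bond, and C4-N7 drops to a single bond. The methyl, trifluoromethyl and cyclopropyl groups keep all their bonds, and neither side carries a formal charge.

What is the product? It is an isomer of the reactant, a tertiary amide. N7 now bears three carbon groups: the methyl group, the aryl ring through C9, and C4. C4 now bears a carbonyl oxygen, O1, which has no bond to the ring.

Both barriers count from the reactant at its lowest located minimum, at B3LYP-D3(BJ)/def2-SVP, with geometries and harmonic frequencies of that level, as an ideal gas at 298.15 K and 1 atm; in this class one molecule passes through the saddle point.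

The Gibbs free energy of activation is the electronic barrier plus the changes in zero-point energy and thermal enthalpy, plus the entropy term, which is minus the temperature times the change in entropy.

A correction of -1.6 kcal/mol leads from 44.5 kcal/mol in electronic energy to 42.9 kcal/mol in free energy.

127 reactions counted for the class: a median correction of -1.0 kcal/mol, four in five between -1.7 kcal/mol and -0.5 kcal/mol; here it lies inside that range.

For a further reaction of the class: its electronic barrier less 1.0 kcal/mol, margin 0.7 kcal/mol: enough in at least four of five counted reactions.

44.5 kcal/mol less 1.0 kcal/mol leaves 43.5 kcal/mol; computed: 42.9 kcal/mol; the gap, 0.6 kcal/mol, lies inside the margin.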